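From `C/[N:1]=[N+:9](\C)[N-:4]C(=O)C(F)(F)F.CO[C:3]#[CH:5]>>CO[C:3]1=[CH:5][N:1](C)[N:9](C)[N:4]1C(=O)C(F)(F)F`, the bonds to make are N1-C5 and N4-C3, and nothing drawn breaks outright: N1-N9 drops to a single bond and C5-C3 goes from triple to double. Note to self on the nitrogen partner: it is an open chain of three nitrogens, running N1, N9, N4. N1 is the neutral end, double-bonded to N9 and carrying a methyl group. N9, in the middle, has the formal plus charge and a second methyl group. N4, at the other end, has the formal minus charge and carries a trifluoroacetyl group. Its direct neighbour outside the chain is the carbonyl carbon, and the three fluorines sit on the carbon beyond that. The plus and minus charges are on neighbouring nitrogens, joined by a single bond as drawn. The other partner is a two-carbon unit held by a triple bond, and that triple bond is at the end of the molecule. C3 carries the methoxy group through its oxygen. C5 is the terminal carbon and carries one hydrogen. What is new in the product is a ring of five atoms, three nitrogens in a row and two carbons. Each of the three nitrogens now has three single bonds, and the formal charges are gone.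

For this reaction's class there is a card (a summary in numbers, counted over reactions of one class), made from 47 reactions that we computed ourselves; as drawn, each is a 1,3-dipolar cycloaddition of an azimine to an alkyne; without exception they pair an azimine that bears methyl groups on its middle nitrogen and one end nitrogen and a group on the other, with a terminal alkyne; where a reaction has more than one path, the card counts the one that bonds the substituted carbon of the alkyne to the end nitrogen of the dipole that bears no methyl group; they have 15 to 19 non-hydrogen atoms in all. The setting: electronic energy, ωB97M-V/def2-TZVP//B3LYP-D3(BJ)/def2-SVP, the gas phase; a barrier is measured from the separated molecules. Eight of ten barriers of the card lie between 11.3 kcal/mol and 17.7 kcal/mol; the median is 15.1 kcal/mol. For a member left out, the estimate by the others' median lies 2.4 kcal/mol from its calculated barrier on the mean; it comes within two kcal/mol for 51% of the members. This reaction's own estimate, made without it, is 15.2 kcal/mol. Computed for this reaction itself, the barrier is 11.6 kcal/mol. The range of eight in ten of the card's barriers has this one inside it. The estimate came out 3.6 kcal/mol too high, a miss larger than the card's mean error of 2.4 kcal/mol. At the saddle point, for N1-C5 eight of ten of the card's reactions have 1.96 Å to 2.06 Å, the card estimates 2.01 Å, and the calculation gives 2.04 Å; for N4-C3 eight of ten of the card's reactions have 2.24 Å to 2.46 Å, the card estimates 2.33 Å, and the calculation gives 2.43 Å. Which of the two forming bonds is the longer, the estimate has right: N4-C3.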